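`C/[CH:5]=[S+:9]/[O-:7].CC(C)(C)[C:4]#[CH:8]`

What happens to the barrier of this ring closure when the methyl group on C5 is swapped for a cyanomethyl group? The reaction to keep in view is `C/[CH:5]=[S+:9]/[O-:7].CC(C)(C)[C:4]#[CH:8]>>CC(C)(C)[C:4]1=[CH:8][C@H:5](C)[S:9][O:7]1`. One molecule, `C/[CH:5]=[S+:9]/[O-:7]`, brings the chain of C5, S9 and O7, with C5 double-bonded to S9. The other, the alkyne `[CH:8]#[C:4]C(C)(C)C`, brings C4 and C8, and the tert-butyl group hangs on C4 while C8 carries a hydrogen. The drawn product `C[C@H:5]1[CH:8]=[C:4](C(C)(C)C)[O:7][S:9]1` is a ring of five atoms: C4, C8, C5, S9 and O7. The cyanomethyl member starts from `N#CC/C=[S+]/[O-]` with the same alkyne and ends at `CC(C)(C)C1=C[C@H](CC#N)SO1`.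

Where does the change sit? Directly on a reacting atom. C5 gains a bond to C8, and the new group stands on that same carbon. At the other end of the alkyne, O7 gains a bond to C4. Two bonds form, then, C4-C8 drops from a triple to a double bond, and C5-S9 drops to a single bond. Three things are open for me here. Does the barrier respond to a change on C5? Does the new bond at C5 respond in its progress, or the one at the far end? And where does each member end up?

Barrier first. Energies are given in electronic energy at ωB97M-V/def2-TZVP//B3LYP-D3(BJ)/def2-SVP in the gas phase, unless something else is named, and a barrier is counted from the separated molecules. In the calculation, going from the methyl member to the cyanomethyl member lowers the barrier in electronic energy above the separated molecules at ωB97M-V/def2-TZVP//B3LYP-D3(BJ)/def2-SVP in the gas phase by 1.5 kcal/mol, from 19.5 kcal/mol to 18.0 kcal/mol.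

Now the two transition states. Bond orders are Wiberg bond orders in the IAO basis, at B3LYP-D3(BJ)/def2-SVP. The group stands on C5. Which has come further in each member, the bond at that carbon or the one between O7 and C4? C5-C8 is further along than O7-C4 at the transition state of the methyl member, and at the transition state of the cyanomethyl member, C5-C8 is further along than O7-C4. How do the members compare in the progress of each bond, and in how evenly the two bonds form? The two members are about the same in the mean share of their change in bond order that the two forming bonds have made, the share of its change in bond order that C5-C8 has made, the share of its change in bond order that O7-C4 has made and the synchronicity, all at the transition state. And the place of the saddle point along the path? The transition state is early in both members.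

Where does the step end, once the ring has closed? The reaction energy in electronic energy between the separate, relaxed molecules of the two sides at ωB97M-V/def2-TZVP//B3LYP-D3(BJ)/def2-SVP in the gas phase for the cyanomethyl member, -58.5 kcal/mol, is lower than that for the methyl member, -53.9 kcal/mol.

A second pair of barriers, to keep beside the pair above when I reread this: the barrier in electronic energy above the separated molecules at B3LYP-D3(BJ)/def2-SVP in the gas phase for the cyanomethyl member, 6.9 kcal/mol, is lower than that for the methyl member, 8.7 kcal/mol.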